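On the left of `[H]/[N:4]=[CH:6]/OC[C:8](O)([OH:3])[C:9](=O)O>>O=[C:9](O)[CH:6](OC[C:8](O)=[O:3])[NH2:4]`, C8 bears two hydroxyl groups, one of them through O3 with its hydrogen H3, and is also bonded to the carboxyl carbon C9 and to a methylene group. That methylene group leads through an ether oxygen to C6, which bears one hydrogen and a double bond to N4. N4 in turn bears one hydrogen. Three atoms lie between C6 and C9 along this chain: the ether oxygen, the methylene carbon and C8. Neither side of the reaction carries a formal charge, and neither molecule contains a ring as drawn.

What is called its class here: steps of two public data sets, computed anew, whose bonds form, break and change in order between the same elements and in the same pattern as this one's.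

Which bonds form and which break? C9-C8 breaks and C6-C9 forms: the carboxyl group passes from C8 to C6. O3-H3 breaks and N4-H3 forms: H3 passes from O3 to N4. Two bonds form and two break, all in the same step.

What becomes of the bonds that survive the step? C8-O3 rises to a double bond. C6-N4 drops to a single bond.

Which atoms are involved at the saddle point? At the transition state the reacting atoms form a ring of six atoms: C6, C9, C8, O3, H3 and N4, in that order around the ring. The ether oxygen and the methylene carbon stand outside this ring, as a chain linking C6 and C8.

What is new in the product? C6 now bears an amino group and the carboxyl group of C9, beside its hydrogen and the ether oxygen. C8 has become the carbon of a carboxylic acid, with O3 as its carbonyl oxygen.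

Counted from the minimum at the reactant end of the path: electronic energies, gas phase, geometries from B3LYP-D3(BJ)/def2-SVP throughout.

At B3LYP/def2-SVP this step's barrier is 48.1 kcal/mol, at B3LYP-D3(BJ)/def2-SVP 46.7 kcal/mol: a move by -1.4 kcal/mol.

Eight of ten of the 31 steps of its class computed alike show a move between -1.4 kcal/mol and +0.1 kcal/mol, with a median of -0.7 kcal/mol: this step lies at the lower edge of that span.

A next step of this class computed alike: its barrier at B3LYP/def2-SVP plus the class's median, give or take 0.8 kcal/mol, is what to expect at B3LYP-D3(BJ)/def2-SVP: it held in eight of ten or more of these steps.

For this step too the sum came within the allowance: 47.4 kcal/mol, 0.7 kcal/mol from its barrier at B3LYP-D3(BJ)/def2-SVP; without the median added the miss is 1.4 kcal/mol; this step is one of the 31 steps counted.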